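Here is the step: `[Au+:2]<-1(<-[C:4](C)#[C:5]1c1c(nc(n([C@@H](OCCO)C(=O)NO)c1)=O)[NH2:1])<-[C:3]1N(c2c(C)cccc2C)C=CN1c1c(cccc1C)C>>[Au:2]([C:5]1=[C:4](C)[NH2+:1]c2nc(n([C@@H](OCCO)C(=O)NO)cc21)=O)<-[C:3]1N(c2c(C)cccc2C)C=CN1c1c(cccc1C)C`. Start at the far end, at the hydroxyethoxy tail. Its oxygen sits on a single stereogenic carbon, which also carries a hydroxamic acid and hangs on a ring nitrogen of a six-membered pyrimidinone. Walk around that ring, past the carbonyl carbon and the second ring nitrogen, and you reach the carbon that bears the amine N1. Its neighbouring ring carbon bears the alkyne, with C5 attached to the ring and C4 carrying a methyl group. Au2 holds this alkyne side-on, through C4 and C5. What happens here is the attack of an ortho heteroatom on an aryl alkyne bound to gold. On the other side of the metal sits C3, the carbene carbon, in a five-membered ring between two nitrogens. The ligands of Au2 at the start include a dixylyl imidazolylidene carbene. The origin of the structures and energies is a neural network potential named OrbMol v2.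

Now look at the end structure. Au2 sits on C5 alone and keeps C3, and N1 carries two hydrogens and a positive charge. A new five-membered ring, made of N1, C4, C5 and the two ring carbons, is fused to the pyrimidinone. By the drawing, C4-N1 forms, and Au2-C4 breaks. The whole is a cation with one charge, computed without a counterion.

The drawing leaves several things open. How much of the new ring is built at the saddle point? How far has the metal let go of C4 by then? Does Au2 keep its hold on C5, and what becomes of the alkyne?

Take the new ring first. C4-N1 moves from 2.20 Å in the transition state to 1.52 Å after the step. Then comes the metal. Au2-C4 moves from 2.22 Å before the step to 2.78 Å in the transition structure and to 3.06 Å after the step. Before the step Au2-C5 is 2.22 Å, at the transition state 2.07 Å, after the step 2.04 Å. The alkyne carbons tell their own part. Before the step C5-C4 is 1.23 Å, at the saddle point 1.27 Å, after the step 1.34 Å. The angle Au2-C5-C4 reads 110° at the saddle, against 74° before the step and 129° after the step. The angle C3-Au2-C5 is 174° both at the transition state and after the step.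

What does the climb cost? OrbMol v2 was fitted to ωB97M-V/def2-TZVPD; a small network taught at that level on similar steps corrected the electronic energies. The electronic energies hold no zero-point energy. The zero is the starting form, in gas-phase electronic energy. The forward step carries a 20.0 kcal/mol barrier. The barrier comes from a single initial conformer. The end lies 1.8 kcal/mol above the start. From there the fused ring faces a barrier that comes to 18.2 kcal/mol for the way back. The earlier and later steps of the cycle were not computed.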